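Which bonds have to be made and broken in `CN(C)C(=O)[C@H:9]1O[CH2:1][CH:2]=[CH:7]1>>CN(C)C(=O)[c:9]1o[cH:1][cH:2][cH:7]1.[H][H]`, and what stands at the reacting atoms? The step drawn here, read from left to right, is a loss of dihydrogen from a five-membered ring (a 1,4-elimination across the ring). The one bond to be made is H9-H1, and the two to be broken are H9-C9 and C1-H1. The reactant, `CN(C)C(=O)[C@@H:9]1[CH:7]=[CH:2][CH2:1]O1`, is a dihydrofuran: a ring of four carbons and one oxygen, with C7-C2 as its one carbon-carbon double bond and a dimethylamide group on C9. The products are `CN(C)C(=O)[c:9]1[cH:7][cH:2][cH:1]o1`, a furan with the dimethylamide group on C9, and `[H][H]`, dihydrogen. H9 is the one hydrogen on C9, a carbon drawn as a stereocentre, the only one in the reactant. H1 is one of the two hydrogens on C1, a methylene carbon of the ring. The two reacting carbons each give up one hydrogen, and H9 and H1 leave as a single molecule. In the drawn product ring, C9-C7 rises to a double bond and C2-C1 rises to a double bond, while C7-C2 drops to a single bond. C9 in the furan has three bonded neighbours, and the furan has no stereocentre.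

In this class one molecule becomes two; the geometries, the harmonic frequencies and the energies all come from one level, B3LYP-D3(BJ)/def2-SVP in the gas phase; a reaction energy here is the product side's energy less the reactant side's, taken between the separate, relaxed molecules of the two sides; each species counts as an ideal gas at 1 atm, 298.15 K. This step has an electronic reaction energy of 11.0 kcal/mol; in free energy it stands at -3.7 kcal/mol: a correction of -14.7 kcal/mol. By itself the entropy term is -8.6 kcal/mol: each of the two products has translation and rotation of its own, where the one reactant had a single share; the remaining -6.1 kcal/mol of the correction comes from zero-point energy and thermal enthalpy. Whatever the class, over 8,144 computed steps in which one molecule becomes two, the largest with 24 non-hydrogen atoms, the corrections have their median at -15.1 kcal/mol; -17.1 kcal/mol to -13.3 kcal/mol holds four in five; so a step of no known class is estimated by its electronic reaction energy less 15.1 kcal/mol, with 2.0 kcal/mol as the margin. The margin is too narrow for some kinds of splitting, though, which take off about 18 kcal/mol. Among 210 counted steps of this class the median correction is -14.7 kcal/mol; -15.8 kcal/mol to -14.0 kcal/mol holds four in five; this step's own correction lies inside that range. With the class known, take 14.7 kcal/mol off a further step's electronic reaction energy to get the one in free energy, with a margin of 1.1 kcal/mol (how far that range reaches from its median); it is the correction's spread that the margin measures: how accurate the reaction energy is at this level is another matter. On this step the coarser rule gives -4.1 kcal/mol against -3.7 kcal/mol computed: 0.4 kcal/mol apart, inside the coarser rule's margin of 2.0 kcal/mol. With the class's median, 11.0 kcal/mol less 14.7 kcal/mol, the estimate for this step, -3.7 kcal/mol, meets the computed value to the tenth; of the two the class's rule lands nearer.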